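Every bond stays in place on both sides of this step, and start and end share this drawing: `c1(S(=O)(C)=O)ccc(Oc2c(c([O:6][CH:5]3[CH2:8][CH2:3][N:4]([C:2](C4(F)CCC4)=[O:7])[CH2:1][CH2:9]3)ncn2)F)c(n1)C`. The fluorinated pyrimidine ring, the pyridine ring with its methyl and methylsulfonyl groups, and the fluorocyclobutyl group on C2 all lie outside the moving part. What moves, then? Follow the labels C9-C1-N4-C3-C8-C5, and note that C9 bonds back to C5. The step is a piperidine ring passing out of its chair. N4 carries the carbonyl carbon C2 with its O7, and C5 carries O6, the link out to the aromatic rings. Both geometries and energies were produced by a neural network potential named OrbMol v2. O6 on C5 is axial in the starting chair, and a chair with an axial group need not be the lower of the ring's two chairs.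

The forecaster began from plain cyclohexane and its familiar cost of leaving the chair, then looked for what would cut both the barrier and the end state here. N4 bore an acyl group, so the forecaster took it to be nearly flat and conjugated with C2-O7, which flattened that end of the ring, removed torsional strain about C1-N4 and C3-N4, and made the eclipsed transition region cheaper. The amide plane was expected to survive the passage almost intact, and the fluorocyclobutyl group to stay outward, with no substituent on C1 or C3 to meet it. The axial O6 was judged to suffer mild repulsion from the axial hydrogens on C3 and C1, and the twist-boat was thought to relieve this by turning O6 outward, taking a little more off both figures. Against this, the forecaster allowed the gas-phase chair a small gain from the alignment of the C5-O6 bond with the amide, while the aryl ether stayed remote and simply followed the ring. The forecaster therefore settled on a barrier a little under the cyclohexane figure and an end state somewhat under it too.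

What did the calculation find? A chair stands at the start and a twist-boat at the end. The zero is the first minimum, with gas-phase electronic energy, except where stated. The path climbs over a barrier of 10.2 kcal/mol in electronic energy. One initial conformer lies behind the barrier. Add the thermal terms and you get a barrier of 9.9 kcal/mol in free energy at 298 K, low modes after Grimme. The step ends 4.6 kcal/mol above its start in electronic energy, and in free energy at 298 K the end lies at 4.2 kcal/mol against the start. Add to that a return barrier of 5.6 kcal/mol in electronic energy.

How far does the ring pucker along the way? The ring's puckering amplitude is 0.55 Å in the chair, 0.57 Å at the top of the barrier and 0.76 Å in the twist-boat. And what of N4? At the top of the barrier the departure from flat about N4-C2 comes to about 0°. The potential imitates ωB97M-V in def2-TZVPD.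

Now you can turn back to the forecast. The forecast of 9.5 kcal/mol for the barrier in electronic energy proved 0.7 kcal/mol too low. On the end minus the start in electronic energy the forecaster said 3.8 kcal/mol, which is 0.8 kcal/mol too low. One last boundary belongs with these verdicts. Other ways out of this chair, and the other chair, were not computed.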